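Trust the drawing and nothing else for now. The reaction as drawn is `CCOc1cc[n:6]cc1.C[C:8]1(C(F)(F)F)[O:2][O:5]1>>CCOc1cc[n+:6]([O-:2])cc1.C[C:8](C(F)(F)F)=[O:5]`. The step drawn here, read from left to right, is an oxidation of a pyridine at nitrogen to its N-oxide by a dioxirane.

What exactly sits around the reacting atoms? The first molecule is a six-membered ring with one nitrogen in it. That nitrogen is N6: it has a ring carbon on each side and carries no substituent, and the ethoxy group stands on the ring carbon opposite it. The second molecule contains a three-membered ring. Its members are C8, O2 and O5, so O2 is bound to both O5 and C8. C8 also bears a methyl group and a trifluoromethyl group. On the right of the arrow, O2 sits on N6, with a formal plus charge on N6 and a formal minus charge on O2. C8 keeps both of its groups and is now bound to O5 alone among the oxygens. Read from the drawing, N6-O2 forms, O2-O5 breaks and O2-C8 breaks, while O5-C8 rises to a double bond. O2 is thus the atom to watch, and the drawing says nothing on how it changes partners.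

The calculation has to be asked, on these terms. By bond order is meant the Wiberg bond order in the IAO basis, by charge the IAO charge. The setting, unless another is named: electronic energy, B3LYP-D3(BJ)/def2-SVP, the gas phase, with a barrier measured from the complex of the two partners.

How far is N6 from O2 at a point on the climb, and how long are O2-O5 and O2-C8 there? At 24% of the stretch of the path in which the bonds change, the electronic energy at B3LYP-D3(BJ)/def2-SVP in the gas phase is 6.5 kcal/mol above the complex of the two partners, with N6-O2 at 2.04 Å (bond order 0.25), O2-O5 at 1.72 Å (0.69), O2-C8 at 1.38 Å (0.94).

Where does the transition state lie? The transition state lies at 43% of the stretch of the path in which the bonds change.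

How high is that saddle point? The calculation gives a barrier of 7.8 kcal/mol above the complex of the two partners, in electronic energy at B3LYP-D3(BJ)/def2-SVP in the gas phase. And at a second level? A further calculation returns a barrier of 17.1 kcal/mol above the complex of the two partners, in electronic energy at ωB97M-V/def2-TZVP//B3LYP-D3(BJ)/def2-SVP in the gas phase.

Is a position in the stretch enough to call the transition state early or late? Early or late is judged here by the bond orders: on average the three forming and breaking bonds have come 33% of their way at the transition state (early under 40%, late over 60%), which makes it early; the place on the way, in per cent of the stretch, is a second measure.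

Do O2-O5 and O2-C8 give way together, or one after the other? Along the path O2-C8 lags behind O2-O5. At what points do these two reach their midway marks? O2-O5 is half changed at 41% of the stretch of the path in which the bonds change, and O2-C8 is half changed at 70% of that stretch. And the new bond, N6-O2? N6-O2 is half changed at 52% of that stretch. The path has a single stage.

What is left of O2-C8 further on, and where do N6-O2 and O2-O5 stand beside it? At 74% of the stretch of the path in which the bonds change, the electronic energy at B3LYP-D3(BJ)/def2-SVP in the gas phase is 8.5 kcal/mol below the complex of the two partners, with N6-O2 at 1.46 Å (bond order 0.98), O2-O5 at 2.22 Å (0.14), O2-C8 at 1.68 Å (0.46).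

From the point at 74% of that stretch the energy has 29.1 kcal/mol yet to fall to the minimum at the product end of the path. The step as a whole comes out with a reaction energy of -37.6 kcal/mol between the minima at the two ends of the path, in electronic energy at B3LYP-D3(BJ)/def2-SVP in the gas phase.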